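Let us start with what the drawing gives us. In `C/[CH:4]=[O+:8]/[O-:9]` the carbon C4 carries a methyl group and a hydrogen, and it is double-bonded to O8, which bears the formal positive charge; O9, at the end of the chain, bears the negative one. The partner `N=[CH2:5]` is an imine whose carbon C5 holds two hydrogens, H5 among them, and is double-bonded to a nitrogen that has one hydrogen.

Now we go to the product, `[H]/N=[CH:5]\[CH:4](C)[O:8][OH:9]`. C4-C5 forms, so the imine carbon ends up attached to the carbon with the methyl group. C5-H5 breaks, and O9-H5 forms, which turns the terminal oxygen into the end of a hydroperoxide group. C4-O8 drops to a single bond. The carbon-nitrogen double bond is drawn the same on both sides.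

We count the reacting atoms around: H5, C5, C4, O8, O9, and back to H5. At the saddle point these form a ring of five atoms.

What is open, then? How high does this saddle point stand above the two molecules? And how much does that height move when the same structures are evaluated with another functional and basis set?

Before any energy goes on the board, our convention: unless something else is named, an energy here is an electronic energy at B3LYP-D3(BJ)/def2-SVP in the gas phase, and a barrier is counted from the separated molecules.

For the height itself, the calculation gives a 9.6 kcal/mol barrier in electronic energy above the separated molecules at B3LYP-D3(BJ)/def2-SVP in the gas phase. We take away the dispersion correction and keep functional and basis set, and the calculation gives a 14.0 kcal/mol barrier in electronic energy above the separated molecules at B3LYP/def2-SVP//B3LYP-D3(BJ)/def2-SVP in the gas phase. For that pair, at B3LYP-D3(BJ)/def2-SVP, in electronic energy, the D3(BJ) dispersion term lowers the barrier, counted from the separated molecules, by 4.4 kcal/mol. Then we change functional and basis set, and the calculation gives a 14.4 kcal/mol barrier in electronic energy above the separated molecules at M06-2X/def2-TZVP//B3LYP-D3(BJ)/def2-SVP in the gas phase. As the calculation has it, going from B3LYP-D3(BJ)/def2-SVP to M06-2X/def2-TZVP//B3LYP-D3(BJ)/def2-SVP, in electronic energy in the gas phase, raises the barrier, counted from the separated molecules, by 4.9 kcal/mol.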